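One group differs between `[CH2:4]=[C:9]([CH2:2][O:1][S@:8](=O)C(C)(C)C)OC` and `[CH2:4]=[C:9](Cl)[CH2:2][O:1][S@@:8](=O)C(C)(C)C`: the methoxy member carries a methoxy group on C9, and the chloro member carries a chlorine atom there. Both undergo one step, drawn for the methoxy member as `CO[C:9](=[CH2:4])[CH2:2][O:1][S@:8](=O)C(C)(C)C>>CO[C:9]([CH2:4][S:8](=O)(C(C)(C)C)=[O:1])=[CH2:2]`. The allyl group moves from O1 to S8. C4-S8 forms and C2-O1 breaks, while C9-C2 rises to a double bond, C4-C9 drops to a single bond and O1-S8 rises to a double bond. The reacting atoms form a ring of five atoms at the transition state. C9 stands next to both C2 and C4, the atoms that lose and gain a bond, and the varied group sits on C9.

What has to be known? Does the barrier depend on this group at all, and by how much? Do the two transition states differ in which bond has moved further, or in where the charge sits?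

Energies come first, and their frame: unless the sentence names something else, read every energy as electronic energy at ωB97M-V/def2-TZVP on geometries from B3LYP-D3(BJ)/def2-SVP in the gas phase and every barrier as measured from the reactant at its lowest located minimum. As computed, from the methoxy member to the chloro member the barrier in electronic energy above the reactant at its lowest located minimum at ωB97M-V/def2-TZVP//B3LYP-D3(BJ)/def2-SVP in the gas phase goes down by 2.8 kcal/mol, from 40.2 kcal/mol to 37.4 kcal/mol. What does the level of the geometries give for the same two barriers? The barrier in electronic energy above the reactant at its lowest located minimum at B3LYP-D3(BJ)/def2-SVP in the gas phase for the methoxy member, 36.8 kcal/mol, and that for the chloro member, 37.4 kcal/mol, are about the same.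

A barrier alone leaves the transition state unread. For the bonds and charges, bond orders are Wiberg bond orders in the IAO basis and charges are IAO charges, at B3LYP-D3(BJ)/def2-SVP. Which has come further in the methoxy member, C2-O1 or C4-S8? C2-O1 is further along than C4-S8 at the transition state of the methoxy member. And in the chloro member? At the transition state of the chloro member, C2-O1 is further along than C4-S8. Where on the path do the two saddle points sit? The transition state is central in both members. Does the mean progress of the reacting bonds differ between the members? The two members are about the same in the mean share of their change in bond order that the two forming and breaking bonds have made and the charge on S8, all at the transition state. How evenly do the bonds change? By the calculation, the synchronicity at the transition state of the chloro member, 0.66, is larger than that at the transition state of the methoxy member, 0.55. Where does the step end? In the calculation, the reaction energy in electronic energy between the reactant and the product, each at its lowest located minimum at ωB97M-V/def2-TZVP//B3LYP-D3(BJ)/def2-SVP in the gas phase for the methoxy member, -11.8 kcal/mol, is lower than that for the chloro member, -9.5 kcal/mol.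

Charge remains to be checked, atom by atom. At O1, the charge on O1 at the transition state of the chloro member, -0.74 e, is more positive than that at the transition state of the methoxy member, -0.77 e. At C2, the charge on C2 at the transition state of the chloro member, -0.12 e, is more positive than that at the transition state of the methoxy member, -0.15 e. At C4, the charge on C4 at the transition state of the chloro member, -0.27 e, is more positive than that at the transition state of the methoxy member, -0.32 e. Does the charge on C4 at the transition state go along with the barrier in this pair?

In this pair the lower barrier in electronic energy above the reactant at its lowest located minimum at ωB97M-V/def2-TZVP//B3LYP-D3(BJ)/def2-SVP in the gas phase goes with the less negative charge on C4 at the transition state.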